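Which molecules stand on each side of this step, and which bonds between the labelled atoms are new or gone on the product side? In `Clc1ccccc1-c1ccc([C:5]2=[CH:1][C:7](=[O:10])[C:4](=[O:8])[O:2]2)cc1>>Clc1ccccc1-c1ccc([C:5]([CH:1]=[C:7]=[O:10])=[O:2])cc1.[C-:4]#[O+:8]`, C5 bears an aryl group, a phenyl ring that carries, para to C5, a second phenyl ring with a chlorine ortho to the link between the two rings; C1, next to C5, bears one hydrogen, and C7 and C4 bear the carbonyl oxygens O10 and O8. As drawn, from left to right, this step is a loss of carbon monoxide from a furan-2,3-dione to an alpha-oxoketene. The heterocycle of the reactant is five-membered, with one oxygen in it. O2 is joined to C4 and C5, a double bond joins C5 to C1, C1 is joined to C7, and C7 is joined to C4. C4, bonded to O2 and O8, is the carbonyl carbon of a cyclic ester, and C7 is a ketone carbon between C4 and C1. Two bonds break, O2-C4 and C4-C7, and no bond forms between atoms that were apart on the reactant side. On the product side, C4 and O8 make up carbon monoxide, drawn with a triple bond C4-O8, a formal negative charge on C4 and a formal positive charge on O8. The other product is an open chain. O2-C5 rises to a double bond, which makes C5 a ketone carbon bearing the aryl group. C1-C5 drops to a single bond. C7-C1 rises to a double bond, and C7, doubly bonded to both C1 and O10, is the ketene carbon. One set of geometries, optimised at B3LYP-D3(BJ)/def2-SVP, serves both levels; the energies are electronic, in the gas phase; a reaction energy is the difference between the separate, relaxed molecules of the two sides. The reaction energy of this step is 22.8 kcal/mol at B3LYP-D3(BJ)/def2-SVP, 16.4 kcal/mol at B3LYP-D3(BJ)/def2-TZVP; that is a shift of -6.4 kcal/mol. For this class (350 counted steps), the shift has its median at -6.6 kcal/mol; -7.7 kcal/mol to -6.1 kcal/mol holds eight of ten; this step is among those counted and lies inside that span. On a further step of the class, the reaction energy at B3LYP-D3(BJ)/def2-TZVP is estimated as the one at B3LYP-D3(BJ)/def2-SVP less 6.6 kcal/mol, allowing 1.1 kcal/mol, as far as that span reaches from the median; that margin is on the change of level alone. Applied to this step, the rule turns 22.8 kcal/mol into 16.2 kcal/mol (less 6.6 kcal/mol); the calculation at B3LYP-D3(BJ)/def2-TZVP has 16.4 kcal/mol, a gap of 0.2 kcal/mol, inside the margin.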